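Next to the carbonyl group of the ketone stand a cyclopropyl ring and a para-bromophenyl ring, and the amine borane carries three hydrogens on each of its two central atoms, as drawn in `[BH3-:3][NH3+:7].Brc1ccc([C:1](C2CC2)=[O:5])cc1>>[BH2:3][NH2:7].Brc1ccc([C@@H:1](C2CC2)[OH:5])cc1`. The step drawn here, read from left to right, is a transfer of two hydrogens from an amine borane to a carbonyl group. C1 is the carbonyl carbon, double-bonded to O5, and it bears both rings directly; O5 bears no further atom. The cyclopropyl ring has three carbons, and the bromine stands on the benzene ring para to the carbon joined to C1. In the amine borane, B3 and N7 are joined by a single bond. B3 carries a formal negative charge and, among its three hydrogens, H3; N7 carries a formal positive charge and, among its three hydrogens, H7. Two bonds break in this step, B3-H3 and H7-N7. Two bonds form, H3-C1 and H7-O5. H3 thus passes from boron to carbon and H7 from nitrogen to oxygen: the two hydrogens start on the adjacent atoms B3 and N7 and end on the adjacent atoms C1 and O5. C1-O5 drops to a single bond in the same step. B3-N7 is drawn as a single bond on both sides of the arrow. New on the right are an alcohol, in which C1 bears the former H3 with its configuration drawn explicitly and O5 bears the former H7, and a neutral partner with two hydrogens on B3, two on N7 and no formal charge on either atom. Geometries from B3LYP-D3(BJ)/def2-SVP; on them electronic energies in the gas phase, barriers from the separated molecules. The barrier of this step: 6.6 kcal/mol at M06-2X/def2-TZVP; 8.3 kcal/mol at ωB97M-V/def2-TZVP; the move, +1.7 kcal/mol. The class's own record, 41 steps computed alike: a median move of +2.1 kcal/mol, eight of ten from +1.7 kcal/mol to +2.3 kcal/mol: this step lies at the lower edge of that span. In eight of ten or more of these steps the class's median, added to the barrier at M06-2X/def2-TZVP, gave the barrier at ωB97M-V/def2-TZVP to within 0.4 kcal/mol: on a next step of the class computed alike allow for that much. For this step the sum is 8.7 kcal/mol and the barrier at ωB97M-V/def2-TZVP 8.3 kcal/mol: 0.4 kcal/mol apart, within the allowance; taken as it is, the barrier at M06-2X/def2-TZVP misses that at ωB97M-V/def2-TZVP by 1.7 kcal/mol; this step is itself among the 41 steps counted.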